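Start at the reactant end of the path, before any bond has started to change. The step as drawn: `COC(=O)[C:7]1=[C:5](C(F)(F)F)[C@@H:6]2[C:3](=O)[O:11][C@H:2]1[C:8](F)=[CH:9]2>>O=[C:3]=[O:11].COC(=O)[c:7]1[cH:2][c:8](F)[cH:9][cH:6][c:5]1C(F)(F)F`. As drawn, from left to right, this step is a retro-Diels-Alder loss of carbon dioxide from the bicyclic adduct of a 2-pyrone and an alkyne.

Note to self: read the adduct atom by atom. The two bridgeheads are C6 and C2, each carrying one hydrogen, and both are stereocentres in the drawing. Three links of two atoms each join them. One link is C5 and C7, drawn with a double bond between them. The second is C9 and C8, also drawn with a double bond. The third is C3 and O11: C3 is a carbonyl carbon with its own exocyclic oxygen, bonded to C6, and O11 is the ring oxygen, bonded to C2. Any two of the links close a six-membered ring with the bridgeheads, so the drawing holds three such rings.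

Now the groups on and beside the atoms that react. C6 has C5 on one side and C9 on the other. C5 carries the trifluoromethyl group, and C9 carries a hydrogen. C2 has C7 on one side and C8 on the other. C7 carries the methyl ester group, and C8 carries the fluorine. So the ester carbon C7 and the fluorinated C8 both stand next to C2, and the trifluoromethyl carbon C5 stands next to C6.

The bond changes, as drawn. Two bonds break: C6-C3 and C2-O11. Both run from a bridgehead into the third link, so that link leaves as one piece of three atoms, with C3 in the middle. O11-C3 rises to a double bond, and C3 keeps its carbonyl oxygen, which makes the departing molecule carbon dioxide. The six-membered carbon ring stays behind. C6-C9, C6-C5, C8-C2 and C2-C7 gain double-bond character, and C5-C7 and C9-C8 end up as bonds of a benzene ring. Going round that ring: C7 with the ester, C2 with hydrogen, C8 with fluorine, C9 with hydrogen, C6 with hydrogen, C5 with the trifluoromethyl group, then back to C7. The ester and the trifluoromethyl group sit on neighbouring ring carbons, and the arene has no stereocentre.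

Energies are electronic, at B3LYP-D3(BJ)/def2-SVP in the gas phase, counted from the minimum at the reactant end of the path; how far a bond has come means the share made of its change in Wiberg bond order between the path's two ends. 16.2 kcal/mol is the barrier, -57.2 kcal/mol the reaction energy. The saddle point has C6-C3 at 1.80 Å (bond order 0.59) and C2-O11 at 1.88 Å (bond order 0.47). At the saddle point the two breaking bonds have come 41% of their way on the mean; its class, 372 steps computed alike, has a median of 39%, with eight of ten from 36% to 41%: this step lies at the upper edge of that span, within a point of its end. Up to a reaction energy of -53.4 kcal/mol, their median, these steps make up the more downhill half, with saddle points at a median of 39%; the other half at 39%: within a point of each other: in this class the two halves do not part; this step is of the more downhill half. Three classes computed alike, in the order of their median reaction energies, each with that median and with the median of how far the bonds have come at its saddle points: this step's class, 372 steps: -53.4 kcal/mol, 39%; a hetero-Diels-Alder reaction of a diene with a heterodienophile, 617 steps: -15.4 kcal/mol, 43%; a [2,3]-sigmatropic rearrangement of a propargylic sulfenate to an allenyl sulfoxide, 78 steps: +4.1 kcal/mol, 50%. In 0 of every 100 steps of this step's class the bond that stands in C6-C3's place is further along at the saddle point than the one in C2-O11's, in 83 the other way round; in 17 the two are level or no call can be made; for this step no call can be made. Within 3 points of the median of this step's class: there lie eight of ten or more of its steps, and so much a next step of the class has to allow for. At the more reliable ωB97M-V/def2-TZVP the median reaction energy for the [2,3]-sigmatropic rearrangement of a propargylic sulfenate to an allenyl sulfoxide would be about -4 kcal/mol in place of +4.1 kcal/mol, so over half of the steps counted for it are downhill, not uphill.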